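How does this ring come apart, and how high is the barrier?

Take the drawing as it stands: `C=[C:7]1[O:3][C:2](=O)[C@@:1]1(C)C(F)(F)F>>C=[C:7]=[O:3].C[C:1](C(F)(F)F)=[C:2]=O`. As drawn, from left to right, this step is a [2+2] cycloreversion of a 4-alkylidene beta-lactone to two ketenes.

Start with what sits on the reacting atoms. The ring of `C=[C:7]1[O:3][C:2](=O)[C@@:1]1(C)C(F)(F)F` has four atoms: C1, C2, O3 and C7. C1 is the saturated ring carbon. It carries a methyl group and a trifluoromethyl group, has C2 and C7 as its ring neighbours, and is a stereocentre as drawn. C2 is the carbonyl carbon of the ester group: it bears an oxygen outside the ring and is bonded to the ring oxygen O3. O3 links C2 to C7. C7 carries a methylene group outside the ring through a carbon-carbon double bond.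

All four reacting atoms are ring atoms, and each ring bond has a change to make. Two bonds break, C1-C7 and C2-O3, and these two share no atom. The other two ring bonds survive as links between the same atoms: C1-C2 rises to a double bond, and O3-C7 rises to a double bond.

The ring is gone, and two molecules stand in its place. In `C=[C:7]=[O:3]`, C7 now bears two double bonds, one to the methylene carbon and one to O3. In `C[C:1](=[C:2]=O)C(F)(F)F`, C2 likewise bears two double bonds, one to C1 and one to its carbonyl oxygen, while C1 holds the methyl and trifluoromethyl groups and is no longer a stereocentre.

Counted from the reactant at its lowest located minimum; in this class one molecule passes through the saddle point; all at B3LYP-D3(BJ)/def2-SVP in the gas phase, the geometries and harmonic frequencies too. The energy that vibrations keep at absolute zero, the zero-point energy, differs between starting point and saddle point: that difference is added. This reaction's barrier: 53.2 kcal/mol in electronic energy, 50.2 kcal/mol with zero-point energy; the correction is -3.0 kcal/mol. Over 55 counted reactions of the class: a median of -2.8 kcal/mol, -3.1 kcal/mol to -2.6 kcal/mol for four in five. What to try on a further reaction of the class: take off 2.8 kcal/mol, allow a margin of 0.3 kcal/mol; at least four cases in five stayed inside that. For this reaction the median correction gives 50.4 kcal/mol, the computed barrier 50.2 kcal/mol: a gap of 0.2 kcal/mol, inside the margin.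

How often such an estimate holds was counted on some computed cases of the class; for further cases it may hold less often.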